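`COC(=O)[C:4]1=[C:1](c2ccccc2F)[CH2:7][C:6](=[O:9])[CH2:5]1`

A methyl ester group sits on C4 and a phenyl ring carrying fluorine at one ortho position sits on C1; these two carbons are joined by the ring double bond of the reactant. The reaction as drawn is `COC(=O)[C:4]1=[C:1](c2ccccc2F)[CH2:7][C:6](=[O:9])[CH2:5]1>>COC(=O)[C:4]([C:1](c1ccccc1F)=[CH2:7])=[CH2:5].[C-:6]#[O+:9]`. In the reactant `COC(=O)[C:4]1=[C:1](c2ccccc2F)[CH2:7][C:6](=[O:9])[CH2:5]1` the five ring atoms are C4, C1, C7, C6 and C5. C6 is the ketone carbon, double-bonded to O9, and it is flanked by the two methylene carbons C5 and C7. C5 is bonded to C4, the carbon with the ester group, and C7 is bonded to C1, the carbon with the aryl ring. The fluorine sits on the aryl carbon next to the one bonded to C1. Each methylene carbon carries only two hydrogens. As drawn, from left to right, this step is a cheletropic loss of carbon monoxide from a cyclic ketone to a diene.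

Two bonds break in this step, C7-C6 and C5-C6, and each joins the ketone carbon to a methylene carbon. No bond forms between atoms that were separate in the reactant. C6 leaves with O9 as carbon monoxide `[C-:6]#[O+:9]`, and C6-O9 goes from the double bond of the ketone to the triple bond drawn for that molecule. What remains of the ring is the open chain of C5, C4, C1 and C7, and this chain is the backbone of the diene `[CH2:5]=[C:4]([C:1](=[CH2:7])c1ccccc1F)C(=O)OC`. Within it, C7-C1 rises to a double bond, C4-C5 rises to a double bond, and C1-C4 drops to a single bond. C5 and C7 become the two methylene ends of the diene. The ester group stays on C4 and the fluorinated aryl ring stays on C1, and these two groups therefore stand on the inner carbons of the diene, on either side of the single bond between C1 and C4. The two bonds that break are different bonds as drawn: C5-C6 lies on the side of the ester group, and C7-C6 lies on the side of the aryl ring.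

Energies are electronic, at B3LYP-D3(BJ)/def2-SVP in the gas phase, counted from the minimum at the reactant end of the path; how far a bond has come means the share made of its change in Wiberg bond order between the path's two ends. The barrier comes to 55.5 kcal/mol, the reaction energy to +30.5 kcal/mol. The saddle point has C7-C6 at 2.20 Å (bond order 0.36) and C5-C6 at 2.08 Å (bond order 0.43). 59%: so far, on the mean, the two breaking bonds have come at the saddle point; over 333 steps of the class, computed alike, the median is 58%, and the middle eight tenths run from 56% to 60%: this step lies at the upper edge of that span, within a point of its end. Cut in two at their median reaction energy, +28.4 kcal/mol, these steps stand so: the less uphill half has its saddle points at a median of 57%, the other half at 58%: within a point of each other: in this class the two halves do not part; this step is of the more uphill half. Beside two other classes computed alike, from the most downhill on, each with its median reaction energy and the median of how far the bonds have come at its saddle points: an addition of a singlet carbene to an alkyne (a cyclopropene forms), 45 steps: -66.8 kcal/mol, 26%; a four-electron ring opening of a 2H-oxete, 209 steps: -27.6 kcal/mol, 48%; this step's class, 333 steps: +28.4 kcal/mol, 58%. In this step's class the bonds have come within 2 points of the class's median in eight of ten or more of the steps: so much to allow for on a next step of the class. With the geometries unchanged, a better level, ωB97M-V/def2-TZVP, gives this step a reaction energy of +25.5 kcal/mol. At ωB97M-V/def2-TZVP the median reaction energy for this step's class would be about +24 kcal/mol in place of +28.4 kcal/mol.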